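The question is which bonds change between which atoms in the step `O=c1o[cH:6][c:8](C(F)(F)F)[cH:1][cH:2]1.CCOC(=O)[C:3]#[CH:5]>>CCOC(=O)[C:3]1=[CH:5][C@@H:6]2OC(=O)[C@H:2]1[CH:1]=[C:8]2C(F)(F)F`, and what its barrier, taken from two kinds of calculation, says for a next step of its class. In the pyrone `O=c1[cH:2][cH:1][c:8](C(F)(F)F)[cH:6]o1`, C2 carries a hydrogen and is bonded to the carbonyl carbon of the ring, C6 carries a hydrogen and is bonded to the ring oxygen, and C8, the neighbour of C6, carries the trifluoromethyl group. C1, between C8 and C2, carries a hydrogen. The ring has six members: the carbonyl carbon, the ring oxygen, C6, C8, C1 and C2. In the alkyne `[CH:5]#[C:3]C(=O)OCC`, C3 carries the ethyl ester group and C5 is the terminal carbon with its hydrogen. The step drawn here, read from left to right, is a Diels-Alder reaction of a 2-pyrone with an alkyne. Two bonds form: C2-C3 joins the ester-bearing alkyne carbon to the ring carbon next to the carbonyl group, and C6-C5 joins the terminal alkyne carbon to the ring carbon next to the ring oxygen. C2-C1 drops to a single bond, C8-C6 drops to a single bond, and C1-C8 rises to a double bond. C3-C5, a triple bond in the alkyne, is a double bond in the product. No bond breaks in this step. New in the product `CCOC(=O)[C:3]1=[CH:5][C@@H:6]2OC(=O)[C@H:2]1[CH:1]=[C:8]2C(F)(F)F` is a bridged bicycle with C2 and C6 as bridgeheads: C2 now bears C3, C1, the lactone carbonyl carbon and a hydrogen, and C6 bears C5, C8, the lactone oxygen and a hydrogen. The three bridges between them are the lactone unit, C1-C8 with the trifluoromethyl group on C8, and C3-C5 with the ester group on C3. Both barriers are electronic energies in the gas phase, counted from the separated molecules, on geometries from B3LYP-D3(BJ)/def2-SVP. Between B3LYP/def2-SVP and B3LYP-D3(BJ)/def2-SVP this step's barrier moves by -10.4 kcal/mol: from 24.9 kcal/mol to 14.5 kcal/mol. For that change the class's median is -10.0 kcal/mol over 77 steps computed alike; eight of ten lie between -11.0 kcal/mol and -8.9 kcal/mol; this step lies inside that span. Add the class's median to a barrier at B3LYP/def2-SVP: in eight of ten or more of these steps the sum lay within 1.1 kcal/mol of the barrier at B3LYP-D3(BJ)/def2-SVP; on a next step of the class allow for as much. For this step the sum is 14.9 kcal/mol and the barrier at B3LYP-D3(BJ)/def2-SVP 14.5 kcal/mol: 0.4 kcal/mol apart, within the allowance; with nothing added the two barriers lie 10.4 kcal/mol apart; this step is one of the 77 steps counted.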